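In `C[c:1]1[n:5][n:6][n:9](-c2ccc(C3CCC3)cc2)[n:2]1>>C[C:1]#[N+:2][N-:9]c1ccc(C2CCC2)cc1.[N:5]#[N:6]` the bonds to break are C1-N5 and N9-N6, and the bonds to be made into triple bonds are C1-N2 and N6-N5.

The step drawn here, read from left to right, is a loss of dinitrogen from a 2,5-disubstituted tetrazole to a nitrile imine.

What is the reactant? It is a five-membered ring of four nitrogens and one carbon, and its atoms run C1, N5, N6, N9, N2 and back to C1. All four bonds that change belong to this ring.

What sits on the ring? C1 bears a methyl group. N9 bears a phenyl ring, and that phenyl ring carries a cyclobutyl group, a four-membered carbon ring, at the position para to N9. N2, N5 and N6 bear no substituent. The two substituted ring atoms are not neighbours: N5 and N6 stand between them on one side, and N2 stands between them on the other.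

Which atoms part from the ring? C1-N5 breaks on one side of the pair N5 and N6, and N9-N6 breaks on the other side. The pair comes out as one unit, and the five-membered ring is gone.

Does any new connection arise between atoms that were apart? No: every pair of atoms bonded in the products is already bonded in the reactant.

What is new in the products? One product is dinitrogen, in which N6-N5 is drawn as a triple bond and N5 and N6 bear nothing else. The other is an open chain. In it C1-N2 is drawn as a triple bond, N2 bears a formal positive charge, and N9 bears a formal negative charge beside its aryl group.

What of the substituents? The methyl group, the phenyl ring and the cyclobutyl group are drawn alike on both sides of the arrow.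

Both barriers count from the reactant at its lowest located minimum, at B3LYP-D3(BJ)/def2-SVP, with geometries and harmonic frequencies of that level, as an ideal gas at 298.15 K and 1 atm; in this class one molecule passes through the saddle point. From electronic to Gibbs free energy a barrier adds three changes: zero-point energy, thermal enthalpy, and entropy times minus the temperature. In electronic energy 39.5 kcal/mol, in free energy 36.1 kcal/mol: this reaction's correction comes to -3.4 kcal/mol. The entropy term alone comes to -0.5 kcal/mol: a single molecule keeps its translation and nearly all its rotation on the way to the saddle point. 197 reactions counted for the class: a median correction of -4.7 kcal/mol, four in five between -5.0 kcal/mol and -4.1 kcal/mol; here it lies over that range. Among these reactions a correction of -4.7 kcal/mol brought the electronic barrier to the one in free energy, within a margin of 0.6 kcal/mol, in at least four cases in five. What the median correction gives here, 34.8 kcal/mol, misses the computed 36.1 kcal/mol by 1.3 kcal/mol: outside the margin.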